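`C[C:9]1(C)[C:4](=O)[O:1][C@@H:2]1c1ccc(Br)cc1`

We start with what sits on the reacting atoms as drawn. C9 carries two methyl groups, C2 carries one hydrogen and a para-bromophenyl ring, and C4 is the carbonyl carbon, joined to the ring oxygen O1. The drawn molecule is a four-membered ring. Here is the whole step on the board, with those labels: `C[C:9]1(C)[C:4](=O)[O:1][C@@H:2]1c1ccc(Br)cc1>>C[C:9](C)=[C:4]=O.Brc1ccc([CH:2]=[O:1])cc1`. As drawn, from left to right, this step is a [2+2] cycloreversion of a beta-lactone to a ketene and a carbonyl compound.

Reading the two sides against each other, we see that two bonds break, C9-C2 and O1-C4. C9-C4 rises to a double bond in the ketene. C2-O1 rises to a double bond in the carbonyl compound. The saddle point of this step and the minima on both sides are optimised at B3LYP-D3(BJ)/def2-SVP, and every other level is a single point on those geometries.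

So we have two questions for the board. How high is this saddle point above the reactant? And how far does that number differ from level to level?

One convention before we write any energy: what follows is electronic energy at B3LYP-D3(BJ)/def2-SVP in the gas phase wherever nothing else is named, with each barrier counted from the reactant at its lowest located minimum. For the geometry's own level, the calculation arrives at a barrier in electronic energy above the reactant at its lowest located minimum at B3LYP-D3(BJ)/def2-SVP in the gas phase that comes to 51.3 kcal/mol. We write the next entries one at a time, each on its own line. The first line carries a barrier in electronic energy above the reactant at its lowest located minimum at B3LYP/def2-SVP//B3LYP-D3(BJ)/def2-SVP in the gas phase that comes to 50.9 kcal/mol. The second line carries a barrier in electronic energy above the reactant at its lowest located minimum at B3LYP-D3(BJ)/6-31G(d)//B3LYP-D3(BJ)/def2-SVP in the gas phase that comes to 50.8 kcal/mol. On the third we write a barrier in electronic energy above the reactant at its lowest located minimum at B3LYP-D3(BJ)/def2-TZVP//B3LYP-D3(BJ)/def2-SVP in the gas phase that comes to 49.1 kcal/mol. The fourth line holds a barrier in electronic energy above the reactant at its lowest located minimum at ωB97M-V/def2-TZVP//B3LYP-D3(BJ)/def2-SVP in the gas phase that comes to 60.1 kcal/mol.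

Now the two sides of the step, with the ketene and the carbonyl compound apart from each other. What separates them from the ring? The geometry's own level gives a reaction energy in electronic energy between the separate, relaxed molecules of the two sides at B3LYP-D3(BJ)/def2-SVP in the gas phase that comes to 31.5 kcal/mol. In the same order of lines, we next write a reaction energy in electronic energy between the separate, relaxed molecules of the two sides at B3LYP/def2-SVP//B3LYP-D3(BJ)/def2-SVP in the gas phase that comes to 24.2 kcal/mol and a reaction energy in electronic energy between the separate, relaxed molecules of the two sides at B3LYP-D3(BJ)/6-31G(d)//B3LYP-D3(BJ)/def2-SVP in the gas phase that comes to 31.9 kcal/mol. Then come a reaction energy in electronic energy between the separate, relaxed molecules of the two sides at B3LYP-D3(BJ)/def2-TZVP//B3LYP-D3(BJ)/def2-SVP in the gas phase that comes to 25.7 kcal/mol and a reaction energy in electronic energy between the separate, relaxed molecules of the two sides at ωB97M-V/def2-TZVP//B3LYP-D3(BJ)/def2-SVP in the gas phase that comes to 34.1 kcal/mol.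

We go back to the barriers and take each line against the geometry's own level. On the first line, set against B3LYP-D3(BJ)/def2-SVP, B3LYP/def2-SVP//B3LYP-D3(BJ)/def2-SVP moves the barrier, counted from the reactant at its lowest located minimum, by 0.4 kcal/mol, which counts as about the same, both in electronic energy in the gas phase. On the second line, set against B3LYP-D3(BJ)/def2-SVP, B3LYP-D3(BJ)/6-31G(d)//B3LYP-D3(BJ)/def2-SVP moves the barrier, counted from the reactant at its lowest located minimum, by 0.5 kcal/mol, which counts as about the same, both in electronic energy in the gas phase. On the third, set against B3LYP-D3(BJ)/def2-SVP, B3LYP-D3(BJ)/def2-TZVP//B3LYP-D3(BJ)/def2-SVP lowers the barrier, counted from the reactant at its lowest located minimum, by 2.2 kcal/mol, both in electronic energy in the gas phase. And on the fourth, set against B3LYP-D3(BJ)/def2-SVP, ωB97M-V/def2-TZVP//B3LYP-D3(BJ)/def2-SVP raises the barrier, counted from the reactant at its lowest located minimum, by 8.8 kcal/mol, both in electronic energy in the gas phase.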